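Two bonds must form and one must break in `[F:9][C:6][Cl:1].C[SiH:5](C)c1cccc(C#N)c1>>C[Si:5](C)(c1cccc(C#N)c1)[C@H:6]([F:9])[Cl:1]`: C6-Si5 and C6-H5 form, and Si5-H5 breaks. The step drawn here, read from left to right, is an insertion of a singlet carbene into the Si-H bond of a hydrosilane. Partner A is `[F:9][C:6][Cl:1]`, which bears Cl1, C6 and F9, and partner B is `C[SiH:5](C)c1cccc(C#N)c1`, which bears Si5 and H5. C6 carries F9 and Cl1, while Si5 carries H5, two methyl groups and a phenyl ring with a cyano group meta to silicon. The product `C[Si:5](C)(c1cccc(C#N)c1)[C@H:6]([F:9])[Cl:1]` has C6 bonded to Si5, the former H5, F9 and Cl1. Three questions are open. How long are the three reacting bonds at the saddle point, and how far has each come? Which partner gives electrons to the other? What does it cost to bend each partner into shape?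

The path starts with Si5-H5 measuring 1.50 Å at the reactant end of the path. The optimised saddle point has 2.29 Å for C6-Si5 and 1.73 Å for C6-H5 and 1.56 Å for Si5-H5 at the transition state. It also has a single imaginary frequency of 247i cm-1, and C6-H5 makes up 59% of the stretching of the three forming and breaking bonds in the imaginary mode. For the extent of change, the bond orders are of Wiberg's kind, in the IAO basis and the charges are IAO charges, at B3LYP-D3(BJ)/def2-SVP. How far has each bond come? Si5-H5 and C6-H5 are about equally far along at the transition state, and on average the three forming and breaking bonds stand at 36% of their change in bond order at the transition state. For the two forming bonds, the bond order of C6-Si5 at the transition state, 0.35, and that of C6-H5, 0.32, are about the same. Placed on the path, the saddle point is early, and the path runs in one stage.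

Which partner gives electrons? Among the frontier orbitals, the gap from the HOMO of partner B to the LUMO of partner A at B3LYP-D3(BJ)/def2-SVP, 4.4 eV, is smaller than the gap from the HOMO of partner A to the LUMO of partner B at B3LYP-D3(BJ)/def2-SVP, 6.0 eV. The charges on the reacting atoms give a second view. The carbon of partner A has 0.09 e on C6 at the reactant end of the path and 0.03 e on C6 at the transition state. The silicon of partner B has 0.95 e on Si5 at the reactant end of the path and 1.02 e on Si5 at the transition state. Its hydrogen has -0.16 e on H5 at the reactant end of the path and -0.07 e on H5 at the transition state.

Energies come next, and unless the sentence names something else, read every energy as electronic energy at B3LYP-D3(BJ)/def2-TZVP on geometries from B3LYP-D3(BJ)/def2-SVP in the gas phase and every barrier as measured from the separated molecules. How high is the climb to the saddle point? The calculation gives a barrier that comes to 3.1 kcal/mol in electronic energy above the separated molecules at B3LYP-D3(BJ)/def2-TZVP//B3LYP-D3(BJ)/def2-SVP in the gas phase. What does the bending cost? Here the electronic distortion energy of partner B at B3LYP-D3(BJ)/def2-SVP in the gas phase, 5.4 kcal/mol, is larger than that of partner A, 0.4 kcal/mol. Opposite this cost stands an electronic interaction energy of -4.2 kcal/mol between the two distorted partners at the transition state at B3LYP-D3(BJ)/def2-SVP in the gas phase. Where does the step end? Its end point lies at a -71.6 kcal/mol reaction energy in electronic energy between the separate, relaxed molecules of the two sides at B3LYP-D3(BJ)/def2-TZVP//B3LYP-D3(BJ)/def2-SVP in the gas phase.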